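What, first, sits on the atoms that react? The step to examine is `C=C(C)[C:5]1=[CH:1][C:8](C)(C)[C:4]1=O>>C=C(C)[C:5](=[C:4]=O)[CH:1]=[C:8](C)C`. The reactant is built on a four-membered ring: C4 is the carbonyl carbon, C8 next to it carries two methyl groups, C1 carries one hydrogen, and C5 carries the isopropenyl group. C1 and C5 are joined by the double bond of the ring.

Set the two sides against each other. C8-C4 breaks and the ring opens. C8-C1 rises to a double bond, C5-C1 drops to a single bond, and C4-C5 rises to a double bond. The isopropenyl group and the two methyl groups stay on the carbons that held them. Four bonds change, then, and the drawn structures alone say nothing of what that costs.

At the saddle point the reacting atoms form a ring of four atoms: C1, C4, C5 and C8. That saddle point and the minima on both sides were optimised at B3LYP-D3(BJ)/def2-SVP, and each other level used here is a single point on those geometries. What has to be known? How high is the barrier at the level of the geometry, how high at each of the others, and what separates the two minima at each?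

Before any number, the terms of counting must be fixed: barriers are counted from the minimum at the reactant end of the path; unless something else is named they are given in electronic energy, in the gas phase, at B3LYP-D3(BJ)/def2-SVP. How high is the step on the optimised structures? The calculation finds a barrier in electronic energy above the minimum at the reactant end of the path at B3LYP-D3(BJ)/def2-SVP in the gas phase that comes to 26.3 kcal/mol. What does the next single point say of the barrier? It yields a barrier in electronic energy above the minimum at the reactant end of the path at B3LYP/def2-SVP//B3LYP-D3(BJ)/def2-SVP in the gas phase that comes to 26.7 kcal/mol. And the remaining single point? It brings a barrier in electronic energy above the minimum at the reactant end of the path at M06-2X/def2-TZVP//B3LYP-D3(BJ)/def2-SVP in the gas phase that comes to 28.4 kcal/mol.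

The barrier leaves open where this step ends, so the two minima need asking about as well. What separates them? The optimised structures carry a reaction energy in electronic energy between the minima at the two ends of the path at B3LYP-D3(BJ)/def2-SVP in the gas phase that comes to -3.2 kcal/mol. The next single point returns a reaction energy in electronic energy between the minima at the two ends of the path at B3LYP/def2-SVP//B3LYP-D3(BJ)/def2-SVP in the gas phase that comes to -2.8 kcal/mol. The remaining one comes out with a reaction energy in electronic energy between the minima at the two ends of the path at M06-2X/def2-TZVP//B3LYP-D3(BJ)/def2-SVP in the gas phase that comes to -4.5 kcal/mol.

Three barriers now stand side by side, and a sceptic wants each difference stated against the level of the geometry. What is the dispersion term worth to this barrier? At B3LYP-D3(BJ)/def2-SVP, in electronic energy, the D3(BJ) dispersion term moves the barrier, counted from the minimum at the reactant end of the path, by 0.4 kcal/mol, which counts as about the same. And how far does the remaining level stand from the level of the geometry? Set against B3LYP-D3(BJ)/def2-SVP, M06-2X/def2-TZVP//B3LYP-D3(BJ)/def2-SVP raises the barrier, counted from the minimum at the reactant end of the path, by 2.1 kcal/mol, both in electronic energy in the gas phase.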